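In `Cl[C:4]1=[CH:11][CH:3]=[CH:13][CH2:1][CH2:7]1.CN1C(=O)[CH:5]=[CH:9]C1=O>>Cl[c:4]1[cH:11][cH:3][cH:13][cH:1][cH:7]1.CN1C(=O)[CH2:5][CH2:9]C1=O` you find a chlorine on C4, right next to C7, and a carbonyl group on each of C5 and C9. The step drawn here, read from left to right, is a transfer of two hydrogens from a dihydroarene to an alkene, drawn as one step. What are the two molecules? The one on the left is a six-membered carbon ring with two drawn double bonds, C4-C11 and C3-C13, joined through C11-C3. The chlorine stands on C4, at one end of that diene. The two remaining ring atoms, C1 and C7, are saturated and bonded to each other, and each bears two hydrogens. C7 is the neighbour of C4, and C1 is the neighbour of C13. Of these hydrogens, H1 sits on C1 and H7 sits on C7. The partner is a five-membered ring made of a nitrogen with a methyl group, two carbonyl carbons, and C5 and C9. Those last two atoms are joined by a double bond, and each bears one hydrogen. Where does each hydrogen go? H1-C1 breaks and H1-C5 forms; C7-H7 breaks and H7-C9 forms. C5-C9 drops to a single bond. And in the carbon ring? C1-C7, C1-C13, C7-C4 and C11-C3 gain double-bond character, while C4-C11 and C3-C13 give up double-bond character. What is new in the products? On one side stands a benzene ring with the chlorine on C4 and one hydrogen on each of the other five carbons. On the other stands a five-membered ring in which C5 and C9 each now bear two hydrogens. Counted from the separated molecules; in this class two molecules meet at the saddle point; all at B3LYP-D3(BJ)/def2-SVP in the gas phase, the geometries and harmonic frequencies too. Vibrations keep half a quantum each even at absolute zero: the zero-point energy; its change on the way to the saddle point goes into the barrier. 15.8 kcal/mol in electronic energy, 12.3 kcal/mol with zero-point energy: a correction of -3.5 kcal/mol. In the 33 reactions counted for this class the median correction is -3.2 kcal/mol, four in five from -3.5 kcal/mol to -2.4 kcal/mol. What to try on a further reaction of the class: take off 3.2 kcal/mol, allow a margin of 0.8 kcal/mol; at least four cases in five stayed inside that. Here: 12.6 kcal/mol with the median correction, 12.3 kcal/mol by the calculation: 0.3 kcal/mol apart, inside the margin.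

How often such an estimate holds was counted on some computed cases of the class; for further cases it may hold less often.

With the geometries unchanged, a better level, ωB97M-V/def2-TZVP, gives this step an electronic barrier of 27.5 kcal/mol.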